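Note to self, reading the groups straight off the drawing: `C[C@:8]1([CH:6]=O)[CH:3]=[CH:4][CH:7]=[C:5]1c1ccc(C(F)(F)F)cc1>>C[C:8]1=[C:5](c2ccc(C(F)(F)F)cc2)[CH:7]=[CH:4][C@@H:3]1[CH:6]=O`. On the left, C8 carries a methyl group and a formyl group, whose carbon is C6, and its other two bonds go to the ring atoms C3 and C5. That makes C8 the one ring atom with four single bonds, and a stereocentre as well: methyl, formyl, C3 and C5 are four different neighbours. On one side of C8, C3 bears a single hydrogen. On the other side, C5 bears a phenyl ring with a trifluoromethyl group at its para position. C4 and C7 each bear one hydrogen and complete the ring, which runs C8, C3, C4, C7, C5 and back to C8. As drawn, the double bonds of that ring lie between C3 and C4 and between C7 and C5. Both molecules contain a five-membered carbon ring. As drawn, from left to right, this step is a [1,5]-sigmatropic shift of an acyl group around a cyclopentadiene ring.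

Now the bonds. C6-C3 forms. C6-C8 breaks. That is the one bond made and the one bond lost, and the formyl group comes across whole: its hydrogen and its carbon-oxygen double bond are drawn unchanged on both sides. The ring bonds then redraw. C8-C5 rises to a double bond, and C4-C7 rises to a double bond. C3-C4 drops to a single bond, and C7-C5 drops to a single bond. The ring still has two drawn double bonds, now in new places.

On the right, then, C3 is the ring atom with four single bonds. Its neighbours are hydrogen, the formyl group, C4 and C8, four different ones, so the stereocentre now stands at C3. C8 keeps its methyl group and C5 keeps its substituted phenyl ring, and these two ring atoms are now joined by a double bond. C4 and C7 keep their hydrogens and are also doubly bonded to each other. The formyl group on C3 therefore stands next to the methyl-bearing carbon C8, the atom it started from.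

A bond's progress is the share made of its change in Wiberg bond order from end to end of the path; the energies, electronic, in the gas phase, at B3LYP-D3(BJ)/def2-SVP, count from the minimum at the reactant end of the path. 16.1 kcal/mol up to the saddle point, +1.2 kcal/mol from end to end of the path. The saddle point has C6-C3 at 1.87 Å (bond order 0.45) and C6-C8 at 1.87 Å (bond order 0.44). The 97 steps of its class, computed alike, have a median of 50% for how far the two forming and breaking bonds have come at the saddle point, and eight of ten lie between 48% and 52%; here it is 49% on the mean: this step lies at the lower edge of that span, within a point of its end. Cut in two at their median reaction energy, -1.7 kcal/mol, these steps stand so: the half with the lower reaction energies has its saddle points at a median of 49%, the other half at 50%: within a point of each other: in this class the two halves do not part; this step is of the half with the higher reaction energies. The 116 classes computed alike, cut in three by their median reaction energies: in the most downhill third (-107.7 kcal/mol to -31.9 kcal/mol) the classes' saddle points lie at a median of 27%, in the middle third at 40%, in the third at the uphill end (-6.0 kcal/mol to +37.8 kcal/mol) at 51%; this step's class, at -1.7 kcal/mol, is of the last third; for related steps textbooks know this direction, the more downhill the earlier the saddle point, as the Hammond postulate. Within 2 points of the median of this step's class: there lie eight of ten or more of its steps, and so much a next step of the class has to allow for.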